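`CC(=O)/[CH:8]=[CH:6]/[CH:7]=[CH2:5].C/[N:2]=[CH:1]/c1ccoc1`

I begin with the ring of reacting atoms at the saddle point: six atoms, C8, C6, C7, C5, N2 and C1, in the reaction `CC(=O)/[CH:8]=[CH:6]/[CH:7]=[CH2:5].C/[N:2]=[CH:1]/c1ccoc1>>CC(=O)[C@@H:8]1[CH:6]=[CH:7][CH2:5][N:2](C)[C@@H:1]1c1ccoc1`. As drawn, from left to right, this step is a hetero-Diels-Alder reaction of a diene with a heterodienophile. I read the bonds off the drawing. Two bonds form, C8-C1 and C5-N2. C1-N2 drops to a single bond. C8-C6 drops to a single bond, and so does C7-C5. C6-C7 rises to a double bond. The methyl group stays on N2, and the carbonyl group stays on C8. The saddle point is endo and s-cis: the oxygen of the carbonyl group on C8 lies on the same side of its bond to C8 as the double bond C8-C6.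

Now the levels. I take the saddle point and the minima on both sides as optimised at B3LYP-D3(BJ)/def2-SVP, and every other level is a single point on those geometries. Two questions are open. How high is the barrier at each level? How far does each number stand from the one at the geometry's own level? The level is B3LYP-D3(BJ)/def2-SVP in the gas phase, the energies are given in electronic energy and a barrier is counted from the separated molecules, unless something else is named.

I start with the geometry's own level, where the step has a barrier of 13.1 kcal/mol above the separated molecules, in electronic energy at B3LYP-D3(BJ)/def2-SVP in the gas phase. For the whole step I note a -25.5 kcal/mol reaction energy between the separate, relaxed molecules of the two sides, in electronic energy at B3LYP-D3(BJ)/def2-SVP in the gas phase.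

I turn to B3LYP/6-31G(d). The saddle point now stands at a barrier of 27.7 kcal/mol above the separated molecules, in electronic energy at B3LYP/6-31G(d)//B3LYP-D3(BJ)/def2-SVP in the gas phase. The two sides of the step are set apart by a -10.0 kcal/mol reaction energy between the separate, relaxed molecules of the two sides, in electronic energy at B3LYP/6-31G(d)//B3LYP-D3(BJ)/def2-SVP in the gas phase. In electronic energy in the gas phase, the change from B3LYP-D3(BJ)/def2-SVP to B3LYP/6-31G(d)//B3LYP-D3(BJ)/def2-SVP raises the barrier, counted from the separated molecules, by 14.6 kcal/mol.

Next comes M06-2X/6-311+G(d,p). I write down a barrier of 17.9 kcal/mol above the separated molecules, in electronic energy at M06-2X/6-311+G(d,p)//B3LYP-D3(BJ)/def2-SVP in the gas phase. The whole step comes out with a -28.5 kcal/mol reaction energy between the separate, relaxed molecules of the two sides, in electronic energy at M06-2X/6-311+G(d,p)//B3LYP-D3(BJ)/def2-SVP in the gas phase. In electronic energy in the gas phase, the change from B3LYP-D3(BJ)/def2-SVP to M06-2X/6-311+G(d,p)//B3LYP-D3(BJ)/def2-SVP raises the barrier, counted from the separated molecules, by 4.8 kcal/mol.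

I finish with ωB97X-D/def2-TZVP. Here the calculation has a barrier of 21.0 kcal/mol above the separated molecules, in electronic energy at ωB97X-D/def2-TZVP//B3LYP-D3(BJ)/def2-SVP in the gas phase. The step as a whole carries a -26.3 kcal/mol reaction energy between the separate, relaxed molecules of the two sides, in electronic energy at ωB97X-D/def2-TZVP//B3LYP-D3(BJ)/def2-SVP in the gas phase. In electronic energy in the gas phase, the change from B3LYP-D3(BJ)/def2-SVP to ωB97X-D/def2-TZVP//B3LYP-D3(BJ)/def2-SVP raises the barrier, counted from the separated molecules, by 7.9 kcal/mol.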